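Which bonds have to be made and broken in `O=[C:1]=[CH:7]Br.C1CO[CH:8]=[CH:9]C1>>O=[C:1]1[C@@H:7](Br)[C@@H:9]2CCCO[C@H:8]12`?

The step drawn here, read from left to right, is a [2+2] cycloaddition of a ketene with an alkene to a cyclobutanone.

Two bonds form, C7-C9 and C1-C8. No bond breaks outright. C7-C1 drops to a single bond, and C8-C9 drops to a single bond, so each of these pairs of carbons stays joined.

What does the ketene bring to these bonds? It is an open chain with no ring. Its central carbon, C1, carries two double bonds, one to oxygen and one to C7. C7 bears a bromine and a hydrogen.

What does the alkene bring? It is a six-membered ring of five carbons and one oxygen, with its double bond between C8 and C9. C8 bears a hydrogen and is bonded to the ring oxygen. C9 bears a hydrogen and is bonded to a methylene group. Three methylene groups in a row link C9 round to the ring oxygen.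

Which end of one molecule meets which end of the other? The drawn product answers this. C1, the carbon with the oxygen of the ketene, is joined to C8, the carbon with the ring oxygen. C7, the carbon with the bromine, is joined to C9, the carbon with the methylene group.

What is new in the product? A four-membered ring of C1, C7, C9 and C8 now stands fused to the six-membered ring, and the two rings share C8-C9. C1 is a ketone carbon in that new ring. C7 and C8 stand at opposite corners of it, one with the bromine and the other with the ring oxygen. C7, C8 and C9 are stereocentres, each with a configuration fixed in the drawing.

In this class two molecules meet at the saddle point; level, geometries and harmonic frequencies: B3LYP-D3(BJ)/def2-SVP; ideal gases, 298.15 K, 1 atm each; barriers count from the separated molecules.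

From electronic to Gibbs free energy a barrier adds three changes: zero-point energy, thermal enthalpy, and entropy times minus the temperature.

A correction of +14.1 kcal/mol leads from 21.8 kcal/mol in electronic energy to 35.9 kcal/mol in free energy.

By itself the entropy term is +13.6 kcal/mol: two molecules that moved freely are one unit at the saddle point, and that motion is now vibration.

86 reactions counted for the class: a median correction of +14.1 kcal/mol, four in five between +12.9 kcal/mol and +14.9 kcal/mol; here it lies inside that range.

Among these reactions a correction of +14.1 kcal/mol brought the electronic barrier to the one in free energy, within a margin of 1.2 kcal/mol, in at least four cases in five.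

For this reaction the sum is 35.9 kcal/mol, the computed barrier 35.9 kcal/mol: a gap of 0.0 kcal/mol, inside the margin.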